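Look at what sits on the reacting atoms in `C/[N:1]=[NH+:8]/[CH-:3]C.C[CH2:5]C>>C[NH:1][NH:8][CH:3](C)[CH:5](C)C`: a methyl group on N1, a hydrogen and a formal plus charge on N8, a methyl group, a hydrogen and a formal minus charge on C3, and two methyl groups on C5, the central carbon of propane. A carbon-carbon bond forms, a hydrogen-nitrogen bond forms, a carbon-hydrogen bond breaks and a nitrogen-nitrogen double bond becomes a single bond: this pattern the step shares with the other members of its class, steps that start from two molecules, all from a public data set, all recomputed at one level. The sorting looks at the changing bonds and at which of them share an atom, at nothing beyond in the molecules; the members hold up to 9 non-hydrogen atoms.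

What are you dealing with? The charged molecule is an open chain: methyl group, N1, N8, C3, methyl group. A double bond joins N1 and N8, and the two opposite formal charges stand on neighbouring atoms, N8 and C3. The partner is propane, a saturated hydrocarbon, and its reacting hydrogen, H5, is one of the two on C5. Which bonds change? C3-C5 forms, joining the two molecules. C5-H5 breaks and N1-H5 forms in the same step. N8-N1 drops to a single bond. Where do the reacting atoms stand at the saddle point? C3, C5, H5, N1 and N8 form a ring of five atoms. And what is new in the product? It carries no formal charge, N1 bears the former H5 beside its methyl group, and C3 bears an isopropyl group through C5.

In this class two molecules meet at the saddle point; level, geometries and harmonic frequencies: B3LYP-D3(BJ)/def2-SVP; ideal gases, 298.15 K, 1 atm each; barriers count from the separated molecules. From electronic to Gibbs free energy a barrier adds three changes: zero-point energy, thermal enthalpy, and entropy times minus the temperature. In electronic energy the barrier is 35.0 kcal/mol, in free energy 45.2 kcal/mol: this step's correction comes to +10.2 kcal/mol. At the saddle point the two partners travel and tumble as one body; the free motion that is lost shows in the entropy term, +12.1 kcal/mol by itself. The class is counted over 36 steps: their median correction is +9.2 kcal/mol, and four in five of them fall between +8.4 kcal/mol and +10.7 kcal/mol; the step told here lies inside that range. A margin of 1.5 kcal/mol around the electronic barrier plus 9.2 kcal/mol took in at least four in five of these steps: keep it for a further step. The rule's answer for this step is 44.2 kcal/mol, the calculated barrier 45.2 kcal/mol; they part by 1.0 kcal/mol: inside the margin.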